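`C/[C:7](C1OCCO1)=[S+:2]\[O-:9].C[CH:3]=[CH2:5]>>C[C@@:7]1(C2OCCO2)[S:2][O:9][C@@H:3](C)[CH2:5]1`

`C/[C:7](C1OCCO1)=[S+:2]\[O-:9].O=C[CH:3]=[CH2:5]>>C[C@:7]1(C2OCCO2)[S:2][O:9][C@H:3](C=O)[CH2:5]1`

The two reactions shown share their class: either one, taken from left to right as drawn, is a 1,3-dipolar cycloaddition of a sulfine (a thiocarbonyl oxide) to an alkene.

The one change between the two reactions is the group on C3: a methyl group in the methyl member, a formyl group in the formyl member. On the left-hand side of each member stand two separate molecules. One is the sulfine, in which C7 carries a methyl group and a dioxolane ring and is double-bonded to S2; S2 bears a positive formal charge and is joined to O9, which bears a negative one. The other is the alkene, with the double bond C5-C3 running from its methylene end, C5, to C3. On the right-hand side of each member stands one molecule, in which these atoms close a ring of five atoms in the sequence C7, S2, O9, C3, C5, and both formal charges are gone. Two new bonds appear in both members: C7-C5 forms and O9-C3 forms. C7-S2 drops to a single bond, and C5-C3 drops to a single bond. The varied group is attached directly to an atom whose bonds change: on the left-hand side to an alkene carbon, on the right-hand side to a ring carbon bonded to O9 and C5.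

Reaction energies are ranked with their signs, the more negative being the lower, and not ranked at 1.0 kcal/mol or less apart; only the medium changes; the reaction energies stay electronic and at B3LYP-D3(BJ)/def2-SVP; in the solvent model no structure is relaxed again: reactants and products stand as optimised in the gas phase; for both members the reaction energy is taken between the separate, relaxed molecules of the two sides, right-hand side less left-hand side. In the gas phase the reaction energy of the methyl member is -46.6 kcal/mol and that of the formyl member -42.2 kcal/mol: the methyl member is lower in reaction energy by 4.4 kcal/mol. The reaction energies in a conductor-like polarizable continuum model of acetonitrile are -43.5 kcal/mol (the methyl member) and -37.5 kcal/mol (the formyl member); the methyl member's reaction energy is the lower of the two, by 6.0 kcal/mol. Run the formyl member's reaction forwards and the methyl member's backwards, on paper: the energy of that exchange is the formyl member's reaction energy less the methyl member's. The shifts from the gas phase to the conductor-like model of acetonitrile are +3.1 kcal/mol (the methyl member) and +4.7 kcal/mol (the formyl member); the difference reads +4.4 kcal/mol in the gas phase and +6.0 kcal/mol in the conductor-like model of acetonitrile and so changes by 1.6 kcal/mol. For 480 pairs from 376 reactions of the class, the median shift of a reaction energy is 3.4 kcal/mol in size, the median change of a difference 0.6 kcal/mol; eight in ten differences change by 1.1 kcal/mol or less; a lower member can be named in the gas phase in 374 pairs: in the conductor-like model of acetonitrile the same member is lower in 338, the other in none, and the call is too close in 36; that count includes this pair. For one more pair from the class, the difference in the gas phase is kept as the estimate in the conductor-like model of acetonitrile, with 1.1 kcal/mol either way covering eight cases out of ten; of the 374 ranked pairs the ranking survives in 338; one reaction energy alone shifts by 3.4 kcal/mol in the median, at least double the 0.6 kcal/mol of a difference; the 1.1 kcal/mol reflects how the differences scatter, not how accurate the continuum model is. For this pair the rule is off by 1.6 kcal/mol, a miss outside the 1.1 kcal/mol that covers eight pairs in ten; the methyl member stays the lower member, in the gas phase and in the conductor-like model of acetonitrile.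

How often such an estimate holds was counted on some computed cases of the class; for further cases it may hold less often.

Oxidised sulfur needs a larger basis than def2-SVP. The gas-phase reaction energies are better taken from ωB97M-V/def2-TZVP, which on the same geometries gives -39.1 kcal/mol for the methyl member and -35.0 kcal/mol for the formyl member.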